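The two reactants are `[CH:3]#[N+:1][CH2-:6]`, a three-atom chain in which N1 bears a formal positive charge between the methine carbon C3 and the formally negative methylene carbon C6, and `C/[CH:5]=[CH:4]/C(F)(F)F`, a trans alkene. In the alkene C4 carries the trifluoromethyl group and C5 carries the methyl group. The bonds C3-C4 and C6-C5 form in the same step, and the product `C[C@H:5]1[CH2:6][N:1]=[CH:3][C@@H:4]1C(F)(F)F` is a five-membered ring that keeps a double bond between N1 and C3. From the structures one would expect a low barrier. The forecaster reasoned that such a dipole is very reactive, since its filled orbital should lie high in energy. It reasoned that the trifluoromethyl group would pull down the empty orbital of the alkene, which should strengthen the interaction between the partners. The methyl group on C5 was thought to add a small penalty. The forecaster argued that trading two pi bonds for two sigma bonds should release a great deal of energy. For the energies, the level is ωB97M-V/def2-TZVP//B3LYP-D3(BJ)/def2-SVP in the gas phase and the energies are given in electronic energy, unless something else is named; a barrier is counted from the separated molecules. For the saddle point the calculation gives a barrier in electronic energy above the separated molecules at ωB97M-V/def2-TZVP//B3LYP-D3(BJ)/def2-SVP in the gas phase that comes to 5.7 kcal/mol. On the height of the climb: the blind forecast of 9.0 kcal/mol for the barrier in electronic energy above the separated molecules at ωB97M-V/def2-TZVP//B3LYP-D3(BJ)/def2-SVP in the gas phase lies 3.3 kcal/mol over the calculated value. The ring closure comes with a -76.5 kcal/mol reaction energy in electronic energy between the separate, relaxed molecules of the two sides at ωB97M-V/def2-TZVP//B3LYP-D3(BJ)/def2-SVP in the gas phase. The blind forecast of -52.0 kcal/mol for the reaction energy in electronic energy between the separate, relaxed molecules of the two sides at ωB97M-V/def2-TZVP//B3LYP-D3(BJ)/def2-SVP in the gas phase lies 24.5 kcal/mol over the calculated value. The same saddle point can be quoted in other kinds of energy. With the vibrational ground level included, the result is a barrier in electronic energy with zero-point energy above the separated molecules at ωB97M-V/def2-TZVP//B3LYP-D3(BJ)/def2-SVP in the gas phase that comes to 7.1 kcal/mol. The enthalpy of activation is the difference in heat content between the saddle point and the reactants, thermal terms included. Here it appears as a barrier in enthalpy above the separated molecules at ωB97M-V/def2-TZVP//B3LYP-D3(BJ)/def2-SVP in the gas phase that comes to 6.4 kcal/mol. The next kind is a barrier in free energy (harmonic, 1 atm) above the separated molecules at ωB97M-V/def2-TZVP//B3LYP-D3(BJ)/def2-SVP in the gas phase that comes to 18.9 kcal/mol. As a shift, going from electronic energy to free energy (harmonic, 1 atm) at B3LYP-D3(BJ)/def2-SVP in the gas phase raises the barrier, counted from the separated molecules, by 13.2 kcal/mol. A different treatment of the low modes yields a barrier in free energy (low modes after Grimme, 1 atm) above the separated molecules at ωB97M-V/def2-TZVP//B3LYP-D3(BJ)/def2-SVP in the gas phase that comes to 19.4 kcal/mol. With the other standard state one obtains a barrier in free energy (low modes after Grimme, 1 M) above the separated molecules at ωB97M-V/def2-TZVP//B3LYP-D3(BJ)/def2-SVP in the gas phase that comes to 17.5 kcal/mol. Next comes the level of theory, on unchanged geometries: the barrier in electronic energy above the separated molecules in the gas phase, always with the saddle point and the minima on both sides as optimised at B3LYP-D3(BJ)/def2-SVP, comes to 2.9 kcal/mol at B3LYP-D3(BJ)/def2-SVP, 3.8 kcal/mol at M06-2X/6-311+G(d,p), 2.6 kcal/mol at M06-2X/6-31G(d), 2.0 kcal/mol at PBE0-D3(BJ)/def2-SVP and 5.7 kcal/mol at ωB97M-V/def2-TZVP. Against the level of the geometry, in electronic energy in the gas phase, the change from B3LYP-D3(BJ)/def2-SVP to PBE0-D3(BJ)/def2-SVP//B3LYP-D3(BJ)/def2-SVP moves the barrier, counted from the separated molecules, by 0.9 kcal/mol, which counts as about the same. The medium is varied too: going from the gas phase to the SMD (solvation model based on density) continuum model of acetonitrile at B3LYP-D3(BJ)/def2-SVP, in electronic energy, raises the barrier, counted from the separated molecules, by 1.4 kcal/mol. For the second solvent, going from the gas phase to the SMD (solvation model based on density) continuum model of toluene at B3LYP-D3(BJ)/def2-SVP, in electronic energy, moves the barrier, counted from the separated molecules, by 0.7 kcal/mol, which counts as about the same.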